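`[CH:9]#[N+:2][CH2-:5].c1coc([C:8]#[CH:1])c1`

C9-C8 and C5-C1 are the two bonds I have to make, and I read them off `[CH:9]#[N+:2][CH2-:5].c1coc([C:8]#[CH:1])c1>>c1coc([C:8]2=[CH:1][CH2:5][N:2]=[CH:9]2)c1`. I see no bond marked to break. I start with the left partner, `[CH:9]#[N+:2][CH2-:5]`. C9 is the terminal carbon, joined to N2 by a triple bond. C5 is a methylene end with the formal negative charge, and N2 has the formal positive charge. Now the right partner, `[CH:1]#[C:8]c1ccco1`. C1 is the terminal alkyne carbon, with its hydrogen. C8 is the inner alkyne carbon, and it carries the furan ring. I pair the ends: C9 goes to C8, and C5 goes to C1. The chain C9, N2, C5 brings three atoms, and C8 and C1 bring two. So a ring of five atoms closes, running C8, C1, C5, N2, C9. I check that against `[CH:9]1=[N:2][CH2:5][CH:1]=[C:8]1c1ccco1`. C8 and C1 are joined by a double bond in that ring, where the alkyne had a triple bond. N2 has a double bond to C9 and a single bond to C5. The formal charges are gone, and the furan ring is drawn unchanged.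

As drawn, from left to right, this step is a 1,3-dipolar cycloaddition of a nitrile ylide to an alkyne.

Now the energies. The saddle point and the minima on both sides were optimised at B3LYP-D3(BJ)/def2-SVP. Every other level I use is a single point on those structures. Two questions are open. How high is the barrier at each level? How far does each barrier stand from the value at the geometry's own level?

The setting, unless another is named: electronic energy, B3LYP-D3(BJ)/def2-SVP, the gas phase; a barrier is measured from the separated molecules. The calculation gives a barrier of 5.0 kcal/mol in electronic energy above the separated molecules at B3LYP-D3(BJ)/def2-SVP in the gas phase. For the whole step I write down a reaction energy of -94.8 kcal/mol in electronic energy between the separate, relaxed molecules of the two sides at B3LYP-D3(BJ)/def2-SVP in the gas phase.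

I take M06-2X/def2-TZVP next, on the same structures. Here the climb comes out as a barrier of 7.5 kcal/mol in electronic energy above the separated molecules at M06-2X/def2-TZVP//B3LYP-D3(BJ)/def2-SVP in the gas phase. The whole step carries a reaction energy of -93.8 kcal/mol in electronic energy between the separate, relaxed molecules of the two sides at M06-2X/def2-TZVP//B3LYP-D3(BJ)/def2-SVP in the gas phase. Going from B3LYP-D3(BJ)/def2-SVP to M06-2X/def2-TZVP//B3LYP-D3(BJ)/def2-SVP, in electronic energy in the gas phase, raises the barrier, counted from the separated molecules, by 2.5 kcal/mol.

I note that and move on to PBE0-D3(BJ)/def2-TZVP, which has the same basis set. The saddle point now stands at a barrier of 5.3 kcal/mol in electronic energy above the separated molecules at PBE0-D3(BJ)/def2-TZVP//B3LYP-D3(BJ)/def2-SVP in the gas phase. The two sides are separated by a reaction energy of -101.8 kcal/mol in electronic energy between the separate, relaxed molecules of the two sides at PBE0-D3(BJ)/def2-TZVP//B3LYP-D3(BJ)/def2-SVP in the gas phase. Going from B3LYP-D3(BJ)/def2-SVP to PBE0-D3(BJ)/def2-TZVP//B3LYP-D3(BJ)/def2-SVP, in electronic energy in the gas phase, moves the barrier, counted from the separated molecules, by 0.3 kcal/mol, which counts as about the same.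

The last level brings another functional and another basis set. I read off a barrier of 7.8 kcal/mol in electronic energy above the separated molecules at ωB97X-D/6-311+G(d,p)//B3LYP-D3(BJ)/def2-SVP in the gas phase. For the whole step I write down a reaction energy of -98.8 kcal/mol in electronic energy between the separate, relaxed molecules of the two sides at ωB97X-D/6-311+G(d,p)//B3LYP-D3(BJ)/def2-SVP in the gas phase. Going from B3LYP-D3(BJ)/def2-SVP to ωB97X-D/6-311+G(d,p)//B3LYP-D3(BJ)/def2-SVP, in electronic energy in the gas phase, raises the barrier, counted from the separated molecules, by 2.8 kcal/mol.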